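`CC(C)([N+](=O)[O-])[C:6]#[CH:9].C[S:3][OH:7]>>CC(C)([N+](=O)[O-])/[CH:6]=[CH:9]/[S@@:3](C)=[O:7]`

`CCC(C)(C)[C:6]#[CH:9].C[S:3][OH:7]>>CCC(C)(C)/[CH:6]=[CH:9]/[S@:3](C)=[O:7]`

The two reactions shown share their class: either one, taken from left to right as drawn, is a syn addition of a sulfenic acid to an alkyne over five centres, giving the vinyl sulfoxide.

The same sulfenic acid stands on the left-hand side of both reactions, with a methyl group and the hydroxyl group O7-H7 on S3. Beside it stands a terminal alkyne, in which a triple bond joins C6 to C9. C6 is bonded to a saturated carbon that bears two methyl groups and one further group. The right-hand side of each reaction holds a single molecule, the vinyl sulfoxide. In both reactions, the right-hand side has two bonds that the left-hand side lacks, C6-H7 and C9-S3, and O7-H7 is gone. C6-C9 is drawn as a triple bond on the left-hand side and as a double bond on the right-hand side, and S3-O7 goes from a single bond to a double bond. The one group that is changed is the further group on the saturated carbon: the nitro member has a nitro group there, attached through its nitrogen, and the ethyl member has an ethyl group, attached through its methylene carbon. On both sides of each reaction, this group sits on the carbon next to C6, two bonds from C6, and on no atom whose bonds change.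

Only the level changes; the reaction energies stay electronic and in the gas phase; reaction energies are ranked with their signs, the more negative being the lower, and not ranked at 1.0 kcal/mol or less apart; structures are not part of the comparison: reactants and products are those optimised at B3LYP-D3(BJ)/def2-SVP for both levels; for both members the reaction energy is taken between the separate, relaxed molecules of the two sides, right-hand side less left-hand side. For the reaction energy at B3LYP-D3(BJ)/def2-SVP the calculation returns -28.5 kcal/mol for the nitro member and -25.9 kcal/mol for the ethyl member: the nitro member is lower in reaction energy by 2.6 kcal/mol. At ωB97M-V/def2-TZVP the nitro member shows a reaction energy of -33.9 kcal/mol, the ethyl member one of -30.8 kcal/mol: a difference of 3.1 kcal/mol, and the nitro member lies lower. Subtracting the nitro member's reaction energy from the ethyl member's gives the energy of a formal exchange: the ethyl member's reaction forwards, the nitro member's backwards. On going from B3LYP-D3(BJ)/def2-SVP to ωB97M-V/def2-TZVP the reaction energy of the nitro member shifts by -5.4 kcal/mol, the one of the ethyl member by -4.9 kcal/mol; that takes the difference from +2.6 kcal/mol to +3.1 kcal/mol: a change of 0.5 kcal/mol. Within the class (217 counted pairs from 172 reactions), this change of level shifts a reaction energy by 4.4 kcal/mol and the difference within a pair by 0.5 kcal/mol, median sizes; in eight pairs out of ten the difference changes by at most 1.2 kcal/mol; for the 144 pairs that can be ranked at B3LYP-D3(BJ)/def2-SVP, the ranking at ωB97M-V/def2-TZVP is the same in 124, reversed in none and too close to call in 20; this pair is part of that count. If the pair is a new one of this class, the difference at B3LYP-D3(BJ)/def2-SVP serves as the estimate at ωB97M-V/def2-TZVP, to within 1.2 kcal/mol eight times out of ten; of the 144 ranked pairs the ranking survives in 124; one reaction energy alone shifts by 4.4 kcal/mol in the median, at least double the 0.5 kcal/mol of a difference; the 1.2 kcal/mol reflects how the differences scatter, not how accurate either level is. Held against that rule, this pair's difference changes by 0.5 kcal/mol, within the rule's 1.2 kcal/mol; the ranking is the same both times: the nitro member lies lower at B3LYP-D3(BJ)/def2-SVP and at ωB97M-V/def2-TZVP.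

How often such an estimate holds was counted on some computed cases of the class; for further cases it may hold less often.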